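`O=[N+]([O-])c1ccc(-c2ccc(-[c:7]3[o:9][c:5](=O)[s:8][n:3]3)o2)cc1`

Start with what hangs on the ring that reacts. It is a five-membered ring running C7, O9, C5, S8, N3 and back to C7. C7 carries a furan ring through a carbon-carbon bond, and the furan's other carbon next to its oxygen carries a phenyl ring with a nitro group para to that link. C7 therefore has three neighbours: the furan, O9 and N3. C5 sits between O9 and S8 and also carries a carbonyl oxygen outside the ring, so it already has two oxygens on it. S8 has two neighbours, C5 and N3.

The reaction as drawn is `O=[N+]([O-])c1ccc(-c2ccc(-[c:7]3[o:9][c:5](=O)[s:8][n:3]3)o2)cc1>>O=[C:5]=[O:9].O=[N+]([O-])c1ccc(-c2ccc([C:7]#[N+:3][S-:8])o2)cc1`.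

Now read the two sides against each other. On the right stands carbon dioxide, built from C5, O9 and the carbonyl oxygen, so those three atoms leave as one unit. To let them go, two bonds of the ring break: C7-O9 and S8-C5. Every bond that changes sits at C7 or C5: C7 loses O9 and keeps N3, while C5 loses S8 and keeps O9. No new bond forms between atoms that were apart at the start. What remains is an open chain of three atoms, carbon, nitrogen and sulfur, with the nitrogen-sulfur bond still in place. C7-N3 is drawn as a triple bond in that product, with a formal plus charge on N3 and a formal minus charge on S8. C5-O9 is drawn as a double bond in carbon dioxide. The organic product is a nitrile sulfide, with the furan and the nitrophenyl group still attached to C7 as they were.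

Each number in a solvent rests on single points at the gas-phase geometries, in electronic energy at B3LYP-D3(BJ)/def2-SVP, and is set against the gas phase; the barrier is counted from the minimum at the reactant end of the path; up to 0.5 kcal/mol counts as about the same.

The calculation finds a barrier of 35.7 kcal/mol in the gas phase.

In the conductor-like model acetonitrile leaves the barrier unchanged to the tenth of a kcal/mol and toluene raises it by 0.1 kcal/mol: both count as about the same as in the gas phase.

In SMD acetonitrile lowers the barrier by 0.4 kcal/mol and toluene lowers it by 0.4 kcal/mol: both count as about the same as in the gas phase.

Which of the two continuum models is used, the conductor-like one or SMD, moves the barrier by no more than 0.5 kcal/mol for either solvent.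

Charges are IAO charges.

The labelled atoms are the ring atoms as drawn, namely C7, O9, C5, S8 and N3; C7-O9 and S8-C5 break at them, and C7-N3 and C5-O9 end as the triple and double bond of the products.

At the transition state the labelled atoms bear 0.21 e less charge, signs aside, than at the reactant end of the path.

In every 100 steps computed alike whose labelled atoms bear over 0.10 e less charge, signs aside, at the transition state, acetonitrile in the conductor-like model lowers the barrier in 31, raises it in 34 and leaves it about the same in 35: this step belongs to the 35 with about the same barrier; in SMD acetonitrile leaves this step's barrier about the same. B3LYP-D3(BJ)/def2-SVP puts this step's gas-phase barrier too low: on the same geometries ωB97M-V/def2-TZVP gives 44.3 kcal/mol.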